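Here is your reaction: `CC(=O)OC[C:9](COC(C)=O)=[C:5]=O.FC(F)(F)[C:7]#[CH:2]>>CC(=O)OC[C:9]1(COC(C)=O)[C:5](=O)[C:7](C(F)(F)F)=[CH:2]1`. Start with its bonds: C9-C2 forms, and C5-C7 forms. What has to break? No bond goes entirely: C9-C5 drops to a single bond, and C7-C2, a triple bond on the left, is a double bond on the right. Now read the product. The new ring holds four carbon atoms. Around it, C9 keeps both of its ester arms, C7 keeps the trifluoromethyl group, and C5 keeps its oxygen. The step drawn here, read from left to right, is a [2+2] cycloaddition of a ketene with an alkyne to a cyclobutenone.

So how high is the barrier of this step? Which kind of energy do you quote, and from which zero do you count? You will meet one saddle point and several correct numbers. Fix the convention before any of them: unless the sentence names something else, read every energy as electronic energy at ωB97M-V/def2-TZVP on geometries from B3LYP-D3(BJ)/def2-SVP in the gas phase and every barrier as measured from the separated molecules. On that footing, the calculation gives a barrier that comes to 32.3 kcal/mol above the separated molecules, in electronic energy at ωB97M-V/def2-TZVP//B3LYP-D3(BJ)/def2-SVP in the gas phase.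

Now walk through the kinds of energy. What is zero-point energy? It is the vibrational energy that a molecule keeps even in its lowest vibrational state. With that term included, you have a barrier that comes to 32.4 kcal/mol above the separated molecules, in electronic energy with zero-point energy at ωB97M-V/def2-TZVP//B3LYP-D3(BJ)/def2-SVP in the gas phase. Enthalpy is the next stop, and there you find a barrier that comes to 31.9 kcal/mol above the separated molecules, in enthalpy at ωB97M-V/def2-TZVP//B3LYP-D3(BJ)/def2-SVP in the gas phase. Go on to free energy and you meet a barrier that comes to 45.8 kcal/mol above the separated molecules, in free energy (harmonic, 1 atm) at ωB97M-V/def2-TZVP//B3LYP-D3(BJ)/def2-SVP in the gas phase. What about the low modes? Their treatment after Grimme brings a barrier that comes to 46.3 kcal/mol above the separated molecules, in free energy (low modes after Grimme, 1 atm) at ωB97M-V/def2-TZVP//B3LYP-D3(BJ)/def2-SVP in the gas phase. And the standard state? Change it, and the harmonic treatment shows a barrier that comes to 43.9 kcal/mol above the separated molecules, in free energy (harmonic, 1 M) at ωB97M-V/def2-TZVP//B3LYP-D3(BJ)/def2-SVP in the gas phase. The Grimme treatment then shows a barrier that comes to 44.4 kcal/mol above the separated molecules, in free energy (low modes after Grimme, 1 M) at ωB97M-V/def2-TZVP//B3LYP-D3(BJ)/def2-SVP in the gas phase.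

From where do you count? Two partners offer you two zeros: the separated molecules, or the complex that they form. Switch zeros and the same saddle point carries a barrier that comes to 36.5 kcal/mol above the complex of the two partners, in electronic energy at ωB97M-V/def2-TZVP//B3LYP-D3(BJ)/def2-SVP in the gas phase. Its free-energy partner is a barrier that comes to 37.1 kcal/mol above the complex of the two partners, in free energy (low modes after Grimme, 1 M) at ωB97M-V/def2-TZVP//B3LYP-D3(BJ)/def2-SVP in the gas phase.

And the distance between the two zeros themselves? Counted from the complex of the two partners the barrier in electronic energy at B3LYP-D3(BJ)/def2-SVP in the gas phase is 8.1 kcal/mol higher than counted from the separated molecules. One caution: in a basis of this size each partner borrows the other's basis functions once the two are close, which lowers the complex and the transition state by a few kcal/mol against the separated molecules (basis-set superposition).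

Where does the step lead? The path has a reaction energy that comes to -41.0 kcal/mol between the minima at the two ends of the path, in electronic energy at B3LYP-D3(BJ)/def2-SVP in the gas phase. The step shows a reaction energy that comes to -41.8 kcal/mol between the minima at the two ends of the path, in electronic energy at ωB97M-V/def2-TZVP//B3LYP-D3(BJ)/def2-SVP in the gas phase.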